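I start with the drawing. The difluoromethyl member is `C[Se@:2](=[O:4])[C:9](C)(C(C(F)F)C(F)F)[CH3:3]>>C[Se:2][OH:4].C[C:9](C(C(F)F)C(F)F)=[CH2:3]`. C9 carries Se2, a methyl group, the methyl carbon C3 and a carbon that bears two difluoromethyl groups. The cyanomethyl member is `C[Se@:2](=[O:4])[C:9](C)([CH3:3])C(CC#N)CC#N`, and there the same carbon bears two cyanomethyl groups. Nothing else differs. I note what must change. H3-O4 forms. H3-C3 breaks. C9-Se2 breaks. C3-C9 gains double-bond character. Se2-O4 drops from a double to a single bond. The changed groups stand on the carbon next to C9, outside the reacting atoms.

What would that change do? The forecaster reasoned that H3 would travel largely as a proton. It expected C9 to carry a touch of positive character. It argued that withdrawing groups near C9 should raise the barrier. It judged that the fluorines would pull harder at C9 than the remote cyano groups. It expected a tight contact between the difluoromethyl hydrogens and O4 in the reactant. That contact would be given up on the way to the transition state. The cyanomethyl member should lose less that way. It expected the cyanomethyl member to have the lower barrier and guessed a size for the gap.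

Now the energies. Unless something else is named, an energy here is an electronic energy at ωB97M-V/def2-TZVP on geometries from B3LYP-D3(BJ)/def2-SVP in the gas phase and a barrier is counted from the reactant at its lowest located minimum. The direction: the blind forecast that the cyanomethyl member would have the lower barrier holds: the barrier in electronic energy above the reactant at its lowest located minimum at ωB97M-V/def2-TZVP//B3LYP-D3(BJ)/def2-SVP in the gas phase for the cyanomethyl member, 22.9 kcal/mol, is lower than that for the difluoromethyl member, 24.7 kcal/mol. The blind forecast of 1.5 kcal/mol for the gap by which the cyanomethyl member would lie below the other, both barriers taken in electronic energy above the reactant at its lowest located minimum at ωB97M-V/def2-TZVP//B3LYP-D3(BJ)/def2-SVP in the gas phase, came out 0.3 kcal/mol too small, which counts as a hit. I carry this gap into the transition states: the barrier in electronic energy above the reactant at its lowest located minimum at ωB97M-V/def2-TZVP//B3LYP-D3(BJ)/def2-SVP in the gas phase of the difluoromethyl member lies 1.8 kcal/mol above that of the cyanomethyl member.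

Next I look at the bonds. Bond orders are Wiberg bond orders in the IAO basis, at B3LYP-D3(BJ)/def2-SVP. The changed groups stand one carbon away from C9. The bond to ask about now is C9-Se2. Then come H3-C3 and H3-O4. The two members are about the same in the H3-O4 distance, the H3-C3 distance, the C9-Se2 distance, the share of its change in bond order that H3-O4 has made, the share of its change in bond order that H3-C3 has made and the share of its change in bond order that C9-Se2 has made, all at the transition state.

How evenly do the bonds move inside each member? H3-C3 and H3-O4 are about equally far along at the transition state of the difluoromethyl member, and at the transition state of the difluoromethyl member, C9-Se2 and H3-C3 are about equally far along. H3-C3 and H3-O4 are about equally far along at the transition state of the cyanomethyl member.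

Where on the path does the saddle point stand? The transition state is central in both members.

Where does the step end? The reaction energy in electronic energy between the separate, relaxed molecules of the two sides at ωB97M-V/def2-TZVP//B3LYP-D3(BJ)/def2-SVP in the gas phase for the cyanomethyl member, -0.7 kcal/mol, and that for the difluoromethyl member, -1.6 kcal/mol, are about the same.

My closing check is on the barrier pair: the barrier in electronic energy above the reactant at its lowest located minimum at B3LYP-D3(BJ)/def2-SVP in the gas phase for the cyanomethyl member, 14.3 kcal/mol, is lower than that for the difluoromethyl member, 17.0 kcal/mol.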